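`COC(OC)[S@@:3](=O)[O:8][CH2:5][C:7](C)=[CH2:1]`

C1-S3 to be made, C5-O8 to be broken: where do these two bonds lie in `COC(OC)[S@@:3](=O)[O:8][CH2:5][C:7](C)=[CH2:1]>>COC(OC)[S:3](=O)([CH2:1][C:7](C)=[CH2:5])=[O:8]`?

As drawn, from left to right, this step is a [2,3] rearrangement of an allyl sulfinate to an allyl sulfone.

What does the reactant hold at its reacting atoms? S3 is a stereocentre as drawn, a sulfur bearing a dimethoxymethyl group, a doubly bonded oxygen and O8. O8 is joined by a single bond to the methylene carbon C5. C5 is joined to C7, which bears a methyl group and is doubly bonded to the terminal methylene carbon C1.

Which atoms take part? The chain runs S3, O8, C5, C7, C1. The new bond C1-S3 joins its two ends, and C5-O8 breaks. At the saddle point the reacting atoms form a ring of five atoms.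

What happens to the bonds within the chain? C1-C7 drops to a single bond, C7-C5 rises to a double bond, and O8-S3 rises to a double bond.

What is new in the product? S3 now bears C1 and two doubly bonded oxygens, O8 among them, and is no stereocentre. C5 is now a terminal methylene carbon.

The class here is one where one molecule passes through the saddle point; the barriers stand above the reactant at its lowest located minimum, and B3LYP-D3(BJ)/def2-SVP, gas phase, supplied energies, geometries and harmonic frequencies. The energy that vibrations keep at absolute zero, the zero-point energy, differs between starting point and saddle point: that difference is added to the electronic barrier. This step's barrier goes from 31.8 kcal/mol in electronic energy to 30.4 kcal/mol with zero-point energy: by -1.4 kcal/mol. The corrections of 98 counted steps of the class have a median of -1.2 kcal/mol; four fifths lie from -1.5 kcal/mol to -0.9 kcal/mol; the step told here lies inside that range. The rule to carry over: electronic barrier less 1.2 kcal/mol gives the barrier with zero-point energy, within 0.3 kcal/mol for at least four in five counted steps. On this step the rule predicts 30.6 kcal/mol, the calculation finds 30.4 kcal/mol, 0.2 kcal/mol away, inside the margin.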